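The bonds to be made and broken are read from the labels of the reaction as drawn, `C[C:7](=[CH2:9])[CH-:6][N+:3](Cc1ccccc1)=[CH2:5]>>C[C:7]1=[CH:6][N:3](Cc2ccccc2)[CH2:5][CH2:9]1`: C5-C9 is new on the product side, and every pair of atoms bonded on the left stays bonded on the right. The step drawn here, read from left to right, is a 1,5-electrocyclisation of a C-vinyl azomethine ylide. The molecule on the left is an open chain with a formal positive charge on N3 and a formal negative charge on C6. N3 is double-bonded to C5, singly bonded to C6, and carries a benzyl group. C5 is a methylene end with two hydrogens. C6 bears one hydrogen and links N3 to C7. C7 carries a methyl group and is double-bonded to C9, the second methylene end. C5 and C9 are the two ends of a chain of five atoms, C5, N3, C6, C7 and C9. The molecule on the right has no formal charges and contains a five-membered ring of one nitrogen and four carbons. N3-C5 drops to a single bond, C7-C9 drops to a single bond, and C6-C7 rises to a double bond. N3 now has three single bonds, and C5 and C9 are neighbouring methylene groups. The geometries come from B3LYP-D3(BJ)/def2-SVP and stay the same at both levels; the energies are electronic, in the gas phase; by reaction energy is meant the difference between the reactant and the product, each at its lowest located minimum. For this step the calculation gives a reaction energy of -39.4 kcal/mol at B3LYP-D3(BJ)/def2-SVP and of -36.1 kcal/mol at B3LYP-D3(BJ)/def2-TZVP: the reaction energy shifts by +3.3 kcal/mol. Within the class, over 124 counted steps, the median shift is +2.9 kcal/mol and eight of ten fall between +2.3 kcal/mol and +3.9 kcal/mol; among those counted, this step lies inside that span. As to a further step of the class, the class's rule gives that step's reaction energy at B3LYP-D3(BJ)/def2-TZVP as the one at B3LYP-D3(BJ)/def2-SVP plus 2.9 kcal/mol; 1.0 kcal/mol is the margin (how far that span reaches from its median); such a margin covers the move from one level to the other and says nothing of the error left at the second. This step by the rule: -39.4 kcal/mol plus 2.9 kcal/mol comes to -36.5 kcal/mol, where B3LYP-D3(BJ)/def2-TZVP gives -36.1 kcal/mol, a gap of 0.4 kcal/mol, inside the margin.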